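Question: how high is the barrier of the step `C[Si](C)(C)[N:1]=[N+:6]=[N-:8].COC(=O)OC[C:4]#[CH:7]>>COC(=O)OC[c:4]1[n:8][n:6][n:1]([Si](C)(C)C)[cH:7]1` at each of four levels of theory, and how far does each value stand from that of the level at which the structures were optimised?

In the azide `C[Si](C)(C)[N:1]=[N+:6]=[N-:8]`, N1 carries the trimethylsilyl group, N6 is the central nitrogen with the formal positive charge, and N8 is the terminal nitrogen with the formal negative charge and no substituent. In the alkyne `[CH:7]#[C:4]COC(=O)OC`, C7 is the terminal carbon and carries one hydrogen, while C4 carries the methylene group whose oxygen leads on to the methyl carbonate. The nitrogen with the silicon group meets the carbon with the hydrogen, and the bare terminal nitrogen meets the carbon with the methylene group. Two bonds form, N1-C7 and N8-C4, and the product `COC(=O)OC[c:4]1[cH:7][n:1]([Si](C)(C)C)[n:6][n:8]1` has a five-membered ring of N1, N6, N8, C4 and C7. As drawn, from left to right, this step is a 1,3-dipolar cycloaddition of an azide to an alkyne.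

At the saddle point the reacting atoms N1, N6, N8, C4 and C7 form a ring. That saddle point and the minima on both sides were optimised at B3LYP-D3(BJ)/def2-SVP; each of the remaining levels is a single point on those structures. Three questions are open. How high is the barrier at the level of the geometry? What does each single point give? How far does each stand from the geometry's own level?

The level is B3LYP-D3(BJ)/def2-SVP in the gas phase, the energies are given in electronic energy and a barrier is counted from the complex of the two partners, unless something else is named. The step then has a barrier that comes to 24.6 kcal/mol above the complex of the two partners, in electronic energy at B3LYP-D3(BJ)/def2-SVP in the gas phase. From one end of the path to the other comes a -59.3 kcal/mol reaction energy between the minima at the two ends of the path, in electronic energy at B3LYP-D3(BJ)/def2-SVP in the gas phase.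

Now the single points. Two of them keep the basis set of the geometry's own level, and the third differs from it in both functional and basis set. The two that keep the basis set come next, one functional after the other.

The B3LYP single point gives a barrier that comes to 23.0 kcal/mol above the complex of the two partners, in electronic energy at B3LYP/def2-SVP//B3LYP-D3(BJ)/def2-SVP in the gas phase. For the whole step it gives a -60.1 kcal/mol reaction energy between the minima at the two ends of the path, in electronic energy at B3LYP/def2-SVP//B3LYP-D3(BJ)/def2-SVP in the gas phase. What is the shift in the barrier? With B3LYP-D3(BJ)/def2-SVP as the reference, B3LYP/def2-SVP//B3LYP-D3(BJ)/def2-SVP gives a barrier, counted from the complex of the two partners, that is 1.6 kcal/mol lower, in electronic energy in the gas phase.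

The next single point brings a barrier that comes to 27.0 kcal/mol above the complex of the two partners, in electronic energy at ωB97X-D/def2-SVP//B3LYP-D3(BJ)/def2-SVP in the gas phase. Its figure for the whole step is a -67.5 kcal/mol reaction energy between the minima at the two ends of the path, in electronic energy at ωB97X-D/def2-SVP//B3LYP-D3(BJ)/def2-SVP in the gas phase. And its shift? With B3LYP-D3(BJ)/def2-SVP as the reference, ωB97X-D/def2-SVP//B3LYP-D3(BJ)/def2-SVP gives a barrier, counted from the complex of the two partners, that is 2.4 kcal/mol higher, in electronic energy in the gas phase.

There remains the level with the other basis set. Here the step has a barrier that comes to 26.9 kcal/mol above the complex of the two partners, in electronic energy at M06-2X/6-311+G(d,p)//B3LYP-D3(BJ)/def2-SVP in the gas phase. The two ends of the path are separated by a -62.1 kcal/mol reaction energy between the minima at the two ends of the path, in electronic energy at M06-2X/6-311+G(d,p)//B3LYP-D3(BJ)/def2-SVP in the gas phase. How far does this barrier stand from the reference? With B3LYP-D3(BJ)/def2-SVP as the reference, M06-2X/6-311+G(d,p)//B3LYP-D3(BJ)/def2-SVP gives a barrier, counted from the complex of the two partners, that is 2.3 kcal/mol higher, in electronic energy in the gas phase.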